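`C[C:7]([C@@H]1N[CH2:2]1)=[O:1]`

Student: How high is the barrier for this hydrogen shift, and how does the number move when the level of theory is changed?

Let us begin with the bonds. C2-H2 breaks and O1-H2 forms, and C7-O1 drops to a single bond. The reactant is `C[C:7](=[O:1])[C@H]1[CH2:2]N1`: a three-membered ring of two carbons and one nitrogen, with an acetyl group on one ring carbon. C2 is the other ring carbon, the methylene one, and H2 is one of its hydrogens. O1 is the carbonyl oxygen and C7 the carbonyl carbon, which is joined to the ring carbon next to C2. With labels the step is written `C[C:7]([C@@H]1N[CH2:2]1)=[O:1]>>C[C+:7]([C@@H]1N[CH-:2]1)[OH:1]`. In the product `C[C+:7]([OH:1])[C@H]1[CH-:2]N1` the oxygen carries H2 as a hydroxyl group, C7 is drawn with a positive formal charge and C2 with a negative one. Count the atoms that take part on the way: C2, H2, O1, C7 and the ring carbon between C7 and C2. At the saddle point the reacting atoms form a ring of five atoms.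

Now the energies need a convention. For the rest of my answer, what follows is electronic energy at B3LYP-D3(BJ)/def2-SVP in the gas phase wherever nothing else is named, with each barrier counted from the minimum at the reactant end of the path.

How high is the climb at the level that found the geometries? The calculation gives a 99.4 kcal/mol barrier in electronic energy above the minimum at the reactant end of the path at B3LYP-D3(BJ)/def2-SVP in the gas phase. And where does the path end? The calculation gives a reaction energy of 65.7 kcal/mol in electronic energy between the minima at the two ends of the path at B3LYP-D3(BJ)/def2-SVP in the gas phase.

What happens when the same functional is taken without its dispersion term? The calculation then gives a 99.4 kcal/mol barrier in electronic energy above the minimum at the reactant end of the path at B3LYP/def2-SVP//B3LYP-D3(BJ)/def2-SVP in the gas phase. Against the geometry's own level, going from B3LYP-D3(BJ)/def2-SVP to B3LYP/def2-SVP//B3LYP-D3(BJ)/def2-SVP, in electronic energy in the gas phase, moves the barrier, counted from the minimum at the reactant end of the path, by 0.1 kcal/mol, which counts as about the same. For the product side the calculation gives a reaction energy of 65.8 kcal/mol in electronic energy between the minima at the two ends of the path at B3LYP/def2-SVP//B3LYP-D3(BJ)/def2-SVP in the gas phase.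

What does the other functional, with its own basis set, make of the same step? The calculation gives a 100.9 kcal/mol barrier in electronic energy above the minimum at the reactant end of the path at ωB97M-V/def2-TZVP//B3LYP-D3(BJ)/def2-SVP in the gas phase. For the product side it gives a reaction energy of 70.6 kcal/mol in electronic energy between the minima at the two ends of the path at ωB97M-V/def2-TZVP//B3LYP-D3(BJ)/def2-SVP in the gas phase. As for the barrier against the geometry's own level, going from B3LYP-D3(BJ)/def2-SVP to ωB97M-V/def2-TZVP//B3LYP-D3(BJ)/def2-SVP, in electronic energy in the gas phase, raises the barrier, counted from the minimum at the reactant end of the path, by 1.6 kcal/mol.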